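The structures as drawn are `N#Cc1ccc(C(=O)N(c2[c:7]cc(C#CCN(C)C)cc2N2CCC(CC2)C)C[CH:6]=[CH2:5])o1>>[CH2:5]1[CH:6]CN(c2[c:7]1cc(C#CCN(C)C)cc2N1CCC(CC1)C)C(=O)c1oc(C#N)cc1`. In the reactant C7 is the radical carbon of the benzene ring. Next to it stands the ring carbon that bears the amide nitrogen, and the neighbouring ring carbon on the other side carries a methylpiperidine ring. The amide nitrogen also carries a cyanofuroyl group and the allyl group, whose terminal carbon C5 is double-bonded to C6. One bond forms, C5-C7, and C5-C6 falls to a single bond, which leaves the radical on C6 in the product. The step is a closure of a six-membered ring by an aryl radical on an allyl group.

From the structures, an aryl radical would be very reactive, with its unpaired electron in an in-plane orbital of much s character. The forecaster reasoned that conversion into a strong carbon-carbon sigma bond would release much energy. The transition state should then be early, with a long forming bond. Attack at the unsubstituted terminal carbon should also be easy in itself. The forecaster judged that the main penalty would lie in the tether, which would have to bring C5 toward the radical orbital. The piperidine and furoyl groups should twist the nitrogen substituents away from the arene plane, and C5 would have to swing back toward that plane. Freezing the allyl rotors should add a further cost in free energy.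

Both energies and geometries were taken from OrbMol v2, a neural network potential. For the energies below, energies are gas-phase free energy (Grimme's treatment of low modes, 1 atm and 298 K), counted from the minimum on the reactant side. Between the alkene carbons, the reactant has a C5-C6 separation of 1.32 Å at the reactant end of the path. The transition state has C5-C7 at 2.34 Å at the saddle point and a C5-C6 distance of 1.34 Å in the transition structure. The guess of 2.31 Å for C5-C7 ended up 0.03 Å too short. The optimised product has C5-C7 at 1.51 Å in the path's last minimum and a C5-C6 distance of 1.49 Å at the path's product end.

How high is the step? The computation yields a 4.9 kcal/mol barrier. The blind forecast of 9.5 kcal/mol for the barrier came out 4.6 kcal/mol too high. For the step as a whole, the computed value is a reaction energy of -38.0 kcal/mol, from one end of the path to the other. The path was followed from one starting conformer. The potential approximates ωB97M-V with def2-TZVPD.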